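What has to change in `C[C:7]#[N+:3][C-:8](c1ccc(Cl)cc1)[CH:6]=[CH2:1]>>C[C:7]1=[N:3][C:8](c2ccc(Cl)cc2)=[CH:6][CH2:1]1`, and what does the calculation make of its barrier?

The one bond to be made is C7-C1, and none is broken outright: the bonds that change their order are C7-N3, C6-C1 and C8-C6. The step drawn here, read from left to right, is a 1,5-electrocyclisation of a C-vinyl nitrile ylide.

Start from the reactant, `C[C:7]#[N+:3][C-:8](c1ccc(Cl)cc1)[CH:6]=[CH2:1]`. It is an open chain with formal charges on two neighbouring atoms: N3 carries the positive charge and C8 the negative one. N3 stands between C7 and C8, joined to C7 by a triple bond and to C8 by a single bond. C7 bears a methyl group beyond that triple bond. C8 has three neighbours: N3, a para-chlorophenyl group and C6. C6 carries one hydrogen and is double-bonded to C1, and C1 is a methylene end with two hydrogens. Read along the chain, the reacting atoms run C7, N3, C8, C6, C1, so the two ends of the chain are C7 and C1, and these are the atoms that meet.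

As C1 attaches to C7, the triple bond C7-N3 becomes a double bond as drawn, C6-C1 drops to a single bond, and C8-C6 rises to a double bond. The product is `C[C:7]1=[N:3][C:8](c2ccc(Cl)cc2)=[CH:6][CH2:1]1`. What is new in it is a neutral five-membered ring of four carbons and one nitrogen, closed by C7-C1, in which C1 is a ring methylene, C7 keeps its methyl group and C8 keeps its para-chlorophenyl group.

Gas phase, electronic energies, barriers from the reactant at its lowest located minimum; the geometries come from B3LYP-D3(BJ)/def2-SVP. At B3LYP-D3(BJ)/def2-SVP this step's barrier is 11.4 kcal/mol, at B3LYP-D3(BJ)/def2-TZVP 10.7 kcal/mol: a move by -0.7 kcal/mol. Eight of ten of the 66 steps of its class computed alike show a move between -1.2 kcal/mol and -0.5 kcal/mol, with a median of -0.7 kcal/mol: this step lies inside that span. For a next step of this class computed alike: add the class's median to the barrier at B3LYP-D3(BJ)/def2-SVP and allow for 0.5 kcal/mol: in eight of ten or more of these steps the sum lay that near the barrier at B3LYP-D3(BJ)/def2-TZVP. For this step the sum is 10.7 kcal/mol and the barrier at B3LYP-D3(BJ)/def2-TZVP 10.7 kcal/mol: 0.0 kcal/mol apart, within the allowance; taken as it is, the barrier at B3LYP-D3(BJ)/def2-SVP misses that at B3LYP-D3(BJ)/def2-TZVP by 0.7 kcal/mol; this step is itself among the 66 steps counted.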